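`C[CH:2]=[CH2:9].N=[C:5]=[O:6]`

Looking at the two structures on the board, the forecaster thought at once of a ring closure that should run unevenly. Let us retrace that reasoning before we bring in any calculation. The forecaster reasoned that C5 would be the electrophilic site of the heterocumulene, since nitrogen and oxygen flank it. It reasoned that O6 would be a poor nucleophile toward an alkene carbon. The forecaster argued that the alkene should attack through its terminal carbon C9, since positive charge would then develop on C2, next to the methyl group. From this the forecaster expected a tighter contact for C9-C5 at the transition state and a wider one for C2-O6. On the energy, the forecaster reasoned that two pi bonds would have to be given up for a four-membered ring, so that the product should lie only somewhat under the reactants. It thought that charge separation would be costly where no solvent is present, and it expected a demanding barrier. The forecaster judged that nothing would pull the transition state toward the reactant side, and its guess for the position was central.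

Now we name the players: partner A is `[CH2:9]=[CH:2]C`, which bears C2 and C9, and partner B is `N=[C:5]=[O:6]`, which bears C5 and O6. As drawn, C9-C5 forms and C2-O6 forms, and the product is a ring of four atoms with an imine group outside it. The whole reaction on the board is `C[CH:2]=[CH2:9].N=[C:5]=[O:6]>>[H]/N=[C:5]1\[O:6][CH:2](C)[CH2:9]1`.

We start with geometry. The optimised saddle point has C9-C5 measuring 1.78 Å at the transition state. On that carbon-carbon contact, the forecast of 1.90 Å for C9-C5 is 0.12 Å longer than the calculated value and counts as a hit. Next to it we find C2-O6 measuring 2.22 Å. The forecast of 2.25 Å for C2-O6 is 0.03 Å longer than the calculated value and counts as a hit.

For the energies we need a convention: barriers are counted from the separated molecules; unless something else is named they are given in electronic energy, in the gas phase, at M06-2X/def2-TZVP//B3LYP-D3(BJ)/def2-SVP. We look at where the cost sits, and the calculation says that the 9.9 kcal/mol of electronic energy to distort partner A, the 41.6 kcal/mol of electronic energy to distort partner B and the electronic interaction energy of -2.6 kcal/mol between them add up to the barrier of 48.9 kcal/mol in electronic energy above the separated molecules at B3LYP-D3(BJ)/def2-SVP in the gas phase. With the two other functionals on the same geometries we write down a 50.9 kcal/mol barrier in electronic energy above the separated molecules at ωB97M-V/def2-TZVP//B3LYP-D3(BJ)/def2-SVP in the gas phase. The number we want to judge against comes as a 52.5 kcal/mol barrier in electronic energy above the separated molecules at M06-2X/def2-TZVP//B3LYP-D3(BJ)/def2-SVP in the gas phase. For the height of this climb, the blind forecast of 39.0 kcal/mol for the barrier in electronic energy above the separated molecules at M06-2X/def2-TZVP//B3LYP-D3(BJ)/def2-SVP in the gas phase lies 13.5 kcal/mol under the calculated value.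

What remains is the state of the two new bonds at the saddle point. Here a second convention applies: charges are IAO charges and bond orders are Wiberg bond orders in the IAO basis, at B3LYP-D3(BJ)/def2-SVP. In these terms, C9-C5 has made 58% of its change in bond order at the transition state, and C2-O6 has made 20% of its change in bond order. Over the pair, the two forming bonds have made 39% of their change in bond order on average. As to where on the path the saddle point lies, the blind forecast that the transition state would be central does not hold: the saddle point is early.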